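Exam question: which bonds change in the step `CC[C@H:4]1[O:2][C:8](=O)[C:5]1(C)C>>CC[CH:4]=[O:2].C[C:5](C)=[C:8]=O`, and what stands on each side of it?

C4, drawn as a stereocentre, carries an ethyl group and one hydrogen and is bonded to the ring oxygen O2. Next to it, C5 carries two methyl groups, and C8, between C5 and O2, carries the carbonyl oxygen. As drawn, from left to right, this step is a [2+2] cycloreversion of a beta-lactone to a ketene and a carbonyl compound.

The left side is one molecule, `CC[C@H:4]1[O:2][C:8](=O)[C:5]1(C)C`, with a four-membered ring. The right side is two molecules, the aldehyde `CC[CH:4]=[O:2]` and the ketene `C[C:5](C)=[C:8]=O`. Two bonds break, C5-C4 and O2-C8, and no bond forms between atoms that are apart on the left. C4-O2 rises to a double bond, the carbonyl of the aldehyde. C5-C8 rises to a double bond, and C8 stands between C5 and its oxygen as the central carbon of the ketene.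

Reaction energies are differences between the separate, relaxed molecules of the two sides; the energies are electronic, in the gas phase; one set of geometries, optimised at B3LYP-D3(BJ)/def2-SVP, serves both levels. This step's reaction energy is 33.8 kcal/mol at M06-2X/def2-TZVP and 35.8 kcal/mol at ωB97M-V/def2-TZVP: a shift of +2.0 kcal/mol. For this class (167 counted steps), the median shift is +1.6 kcal/mol and eight of ten fall between +1.0 kcal/mol and +2.1 kcal/mol; this step is among those counted and lies inside that span. As to a further step of the class, its reaction energy at M06-2X/def2-TZVP plus 1.6 kcal/mol stands for the one at ωB97M-V/def2-TZVP; 0.6 kcal/mol is the margin, that span's farthest reach from its median; it is the shift's spread that the margin measures: how near either level comes to the true value is another matter. Applied to this step, the rule turns 33.8 kcal/mol into 35.4 kcal/mol (plus 1.6 kcal/mol), against 35.8 kcal/mol at ωB97M-V/def2-TZVP, a gap of 0.4 kcal/mol, inside the margin.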